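`C[C:7](C)=[S+:6][O-:2].Fc1cc(F)cc([C:3]#[CH:4])c1`

Each alkyne carries its six-membered ring directly on C3, the inner carbon of the triple bond, while C4 is the terminal carbon and bears a hydrogen. The partner `C[C:7](C)=[S+:6][O-:2]` has two methyl groups on C7, which is bonded to S6, and S6 in turn carries O2. Two bonds form in the addition, C7-C3 and O2-C4, and the five-membered ring that closes holds C7, S6, O2, C4 and C3. In `[CH:4]#[C:3]c1cc(F)cc(F)c1` the group on C3 is 3,5-difluorophenyl, with both fluorines at meta positions of the ring; in `[CH:4]#[C:3]c1ccccn1` it is 2-pyridyl, with the ring nitrogen next to the carbon bound to C3. The change stands on an atom that acquires a new bond, and the two alkynes differ in nothing else.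

The forecaster reasoned that the barrier would depend on how low the empty pi orbital of the alkyne sat and how well the group on C3 could accept electron density. The forecaster reasoned that the meta fluorines would act by induction and would lower that orbital only modestly. The forecaster reasoned that the conjugated nitrogen of the 2-pyridyl ring would lower it more effectively and would delocalize the charge arriving on the alkyne fragment. The forecaster expected the 2-pyridyl alkyne to have the lower barrier. It reasoned that both groups would act on the same carbon in the same direction and that the gap should be small.

Barriers are counted from the separated molecules; unless something else is named they are given in electronic energy, in the gas phase, at ωB97M-V/def2-TZVP//B3LYP-D3(BJ)/def2-SVP. The blind forecast that the 2-pyridyl member would have the lower barrier holds: the barrier in electronic energy above the separated molecules at ωB97M-V/def2-TZVP//B3LYP-D3(BJ)/def2-SVP in the gas phase for the 3,5-difluorophenyl member, 22.8 kcal/mol, is higher than that for the 2-pyridyl member, 21.0 kcal/mol. The gap itself: the blind forecast of 1.2 kcal/mol for the gap by which the 2-pyridyl member would lie below the other, both barriers taken in electronic energy above the separated molecules at ωB97M-V/def2-TZVP//B3LYP-D3(BJ)/def2-SVP in the gas phase, came out 0.6 kcal/mol too small, which counts as a hit. In the calculation, the barrier in electronic energy above the separated molecules at ωB97M-V/def2-TZVP//B3LYP-D3(BJ)/def2-SVP in the gas phase of the 3,5-difluorophenyl member lies 1.8 kcal/mol above that of the 2-pyridyl member.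

The group stands on C3. The bonds to ask about at the transition state are C7-C3, at that atom, and then O2-C4, at the terminal carbon. Charges are IAO charges and bond orders are Wiberg bond orders in the IAO basis, at B3LYP-D3(BJ)/def2-SVP. For these two bonds and for the atoms C7, O2, C3 and C4, the two members are about the same in the share of its change in bond order that C7-C3 has made, the share of its change in bond order that O2-C4 has made, the charge on C7, the charge on O2, the charge on C3 and the charge on C4, all at the transition state. On the path from reactants to product, the transition state is early in both members.

The step ends at `C[C:7]1(C)[S:6][O:2][CH:4]=[C:3]1c1cc(F)cc(F)c1` and `C[C:7]1(C)[S:6][O:2][CH:4]=[C:3]1c1ccccn1`, each with C3-C4 drawn as a double bond and C7-S6 now as a single bond in the new ring. Computed for the whole step, the reaction energy in electronic energy between the separate, relaxed molecules of the two sides at ωB97M-V/def2-TZVP//B3LYP-D3(BJ)/def2-SVP in the gas phase for the 3,5-difluorophenyl member, -45.9 kcal/mol, is higher than that for the 2-pyridyl member, -50.2 kcal/mol. The geometry calculation carries its own pair of barriers: the barrier in electronic energy above the separated molecules at B3LYP-D3(BJ)/def2-SVP in the gas phase for the 2-pyridyl member, 9.2 kcal/mol, is lower than that for the 3,5-difluorophenyl member, 11.4 kcal/mol.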